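`Cc1cccc(-[n:1]2[n:7][c:5](C)[o:3][c:4]2=O)c1`

How high is the barrier for this ring to lose carbon dioxide, and does the answer change with the energy I quote?

Look first at what sits on the reacting atoms. N1 carries a benzene ring with a methyl group at its meta position, C5 carries a methyl group, and C4 carries a carbonyl oxygen. The five ring atoms are N1, N7, C5, O3 and C4. The step as drawn is `Cc1cccc(-[n:1]2[n:7][c:5](C)[o:3][c:4]2=O)c1>>Cc1cccc([N-:1][N+:7]#[C:5]C)c1.O=[C:4]=[O:3]`.

As drawn, from left to right, this step is a loss of carbon dioxide from a 1,3,4-oxadiazol-2(3H)-one to a nitrile imine.

C5-O3 and N1-C4 break, and C4 and O3 leave in the carbon dioxide.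

From these structures the forecaster reasoned that opening the ring would cost real energy. It expected carbon dioxide to recover a good deal of that cost. The forecaster judged that the nitrile imine would still leave the reaction energy positive. It reasoned that the aryl group on N1 and the methyl group on C5 would moderate that cost. The forecaster argued that the barrier should lie above the reaction energy. The forecaster pictured C5-O3 and N1-C4 both stretched at the saddle point.

Now we need a common footing for the energies. What follows is electronic energy at ωB97M-V/def2-TZVP on geometries from B3LYP-D3(BJ)/def2-SVP in the gas phase wherever nothing else is named, with each barrier counted from the reactant at its lowest located minimum.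

The climb to the saddle point comes to a barrier of 59.9 kcal/mol in electronic energy above the reactant at its lowest located minimum at ωB97M-V/def2-TZVP//B3LYP-D3(BJ)/def2-SVP in the gas phase. The blind forecast of 42.0 kcal/mol for the barrier in electronic energy above the reactant at its lowest located minimum at ωB97M-V/def2-TZVP//B3LYP-D3(BJ)/def2-SVP in the gas phase was 17.9 kcal/mol too low.

Now change the kind of energy, one term at a time. Zero-point energy brings us to a barrier of 56.2 kcal/mol in electronic energy with zero-point energy above the reactant at its lowest located minimum at ωB97M-V/def2-TZVP//B3LYP-D3(BJ)/def2-SVP in the gas phase.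

The enthalpy of activation is the difference in enthalpy between the saddle point and the reactant, the heat taken up in reaching the saddle point at constant pressure. Here the calculation has a barrier of 57.2 kcal/mol in enthalpy above the reactant at its lowest located minimum at ωB97M-V/def2-TZVP//B3LYP-D3(BJ)/def2-SVP in the gas phase.

Free energy is the next kind, with a barrier of 53.7 kcal/mol in free energy (harmonic, 1 atm) above the reactant at its lowest located minimum at ωB97M-V/def2-TZVP//B3LYP-D3(BJ)/def2-SVP in the gas phase. Treating the low modes separately gives a barrier of 54.7 kcal/mol in free energy (low modes after Grimme, 1 atm) above the reactant at its lowest located minimum at ωB97M-V/def2-TZVP//B3LYP-D3(BJ)/def2-SVP in the gas phase. A change of standard state then gives a barrier of 54.7 kcal/mol in free energy (low modes after Grimme, 1 M) above the reactant at its lowest located minimum at ωB97M-V/def2-TZVP//B3LYP-D3(BJ)/def2-SVP in the gas phase.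

The method can change too. Keeping the structures of the saddle point and of the minima on both sides as B3LYP-D3(BJ)/def2-SVP gave them, the barrier in electronic energy above the reactant at its lowest located minimum in the gas phase is 54.3 kcal/mol at B3LYP-D3(BJ)/def2-SVP, 60.2 kcal/mol at PBE0-D3(BJ)/def2-SVP, 59.2 kcal/mol at PBE0-D3(BJ)/def2-TZVP and 59.9 kcal/mol at ωB97M-V/def2-TZVP. Set against the method that made the geometries, going from B3LYP-D3(BJ)/def2-SVP to PBE0-D3(BJ)/def2-SVP//B3LYP-D3(BJ)/def2-SVP, in electronic energy in the gas phase, raises the barrier, counted from the reactant at its lowest located minimum, by 5.9 kcal/mol. Likewise, going from B3LYP-D3(BJ)/def2-SVP to PBE0-D3(BJ)/def2-TZVP//B3LYP-D3(BJ)/def2-SVP, in electronic energy in the gas phase, raises the barrier, counted from the reactant at its lowest located minimum, by 4.9 kcal/mol.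

The last question is the medium. Going from the gas phase to a conductor-like polarizable continuum model of acetonitrile at B3LYP-D3(BJ)/def2-SVP, in electronic energy, lowers the barrier, counted from the reactant at its lowest located minimum, by 4.2 kcal/mol, and going from the gas phase to the SMD (solvation model based on density) continuum model of acetonitrile at B3LYP-D3(BJ)/def2-SVP, in electronic energy, lowers the barrier, counted from the reactant at its lowest located minimum, by 4.1 kcal/mol. For the other solvent, going from the gas phase to a conductor-like polarizable continuum model of toluene at B3LYP-D3(BJ)/def2-SVP, in electronic energy, lowers the barrier, counted from the reactant at its lowest located minimum, by 2.2 kcal/mol, and going from the gas phase to the SMD (solvation model based on density) continuum model of toluene at B3LYP-D3(BJ)/def2-SVP, in electronic energy, lowers the barrier, counted from the reactant at its lowest located minimum, by 2.0 kcal/mol.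

That leaves the destination of the step. The path ends with a reaction energy in electronic energy between the minima at the two ends of the path at ωB97M-V/def2-TZVP//B3LYP-D3(BJ)/def2-SVP in the gas phase that comes to 44.6 kcal/mol. The starting method has a reaction energy in electronic energy between the minima at the two ends of the path at B3LYP-D3(BJ)/def2-SVP in the gas phase that comes to 38.4 kcal/mol. The calculation also has a reaction energy in electronic energy between the separate, relaxed molecules of the two sides at ωB97M-V/def2-TZVP//B3LYP-D3(BJ)/def2-SVP in the gas phase that comes to 49.6 kcal/mol. The blind forecast of 24.0 kcal/mol for the reaction energy in electronic energy between the separate, relaxed molecules of the two sides at ωB97M-V/def2-TZVP//B3LYP-D3(BJ)/def2-SVP in the gas phase was 25.6 kcal/mol too low.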